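Exam question: for the reaction `CC(C)=C1C[C@@]2(C)C(=CC1=O)[C@H]([OH:1])CC[C@@H]2C.CC(C)[C:5](=O)[n+:8]1ccc(N2CCCC2)cc1.C[C:4](=O)[O-:9]>>CC(C)=C1C[C@@]2(C)C(=CC1=O)[C@H]([O:1][C:5](=O)C(C)C)CC[C@@H]2C.C[C:4](=O)[OH:9].c1c[n:8]ccc1N1CCCC1`, what does the transition state look like, and how high does the barrier lie?

Which atom holds H1 at the saddle, O1 or O9?

In kind, the step is an acyl transfer from an acyl pyridinium ion to an alcohol, with a carboxylate taking the proton.

The answer opens with the drawn structures. The substrate is built on two fused six-membered rings. One ring carbon bears the hydroxyl group O1-H1, and the neighbours of that carbon are a ring methylene group and a ring alkene carbon. In the isobutyryl pyrrolidinopyridinium, C5 is a carbonyl carbon that bears an isopropyl group and is joined to the ring nitrogen N8, which carries the formal positive charge. The pyrrolidine ring stands para to N8. In the acetate, O9 is bonded to C4 and carries the formal negative charge.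

Between the two sides of the equation, O1-C5 forms, H1-O9 forms, C5-N8 breaks and O1-H1 breaks. In the products, O1 bears the isobutyryl group as an ester, O9 bears the former H1, and N8 is a neutral pyridine nitrogen. The ketone of the substrate and its carbon-carbon double bonds are drawn alike on both sides.

Three things are open. How long is O1-C5 at the saddle? Has C5-N8 stretched there? Which of the two bonds to H1 has the greater bond order?

The optimised structure has O1-C5 measuring 2.10 Å and H1-O9 at 1.05 Å and C5-N8 at 1.51 Å and O1-H1 at 1.43 Å in the transition structure. Beside these lengths stand C5-N8 at 1.47 Å at the start of the path and O1-H1 at 1.01 Å at the path's reactant end. Also beside them stand O1-C5 at 1.37 Å at the product end and H1-O9 at 0.98 Å at the end of the path.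

In what comes next, GFN2-xTB yielded the Wiberg bond orders. Here the calculation yields a bond order of 0.27 for O1-C5 in the transition structure and a bond order of 0.66 for H1-O9. Next to these come a bond order of 0.86 for C5-N8, a bond order of 0.19 for O1-H1 and a bond order of 1.19 for C4-O9.

OrbMol v2 (a neural network potential) provided both energies and geometries. The potential approximates ωB97M-V with def2-TZVPD. Each electronic energy holds a correction from a small network taught on similar steps at the potential's target DFT level. Turning to the energy, numbers mean gas-phase electronic energy, measured from the minimum on the reactant side; at the reactant end the molecules lie together as a single complex.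

How high is the climb? The calculation finds a 13.3 kcal/mol barrier. Where does the step finish? The computed balance is a -3.8 kcal/mol reaction energy, between the path's two minima, the products lying together as one complex. The barrier is counted from a single arrangement and conformer of the partners, and a lower one is not ruled out. Zero-point energy is not part of the electronic energies, while a hydrogen moves in this step. The path ends with the pyridine off the carbon, and a shallow adduct in between cannot be ruled out at the reference level.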